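Let us put the methyl member on the board: `C1CCC([C:10]([CH:2]=[C:3]=[O:9])=[O:8])C1.C[CH:6]=[O:5]>>C[C@H:6]1[O:8][C:10](C2CCCC2)=[CH:2][C:3](=[O:9])[O:5]1`. On one side stands `[O:9]=[C:3]=[CH:2][C:10](=[O:8])C1CCCC1`, with a cyclopentyl ring and the ketone oxygen O8 both on C10, and with C2 running on to C3, which carries O9. Its partner is the aldehyde `C[CH:6]=[O:5]`, where C6 bears a methyl group, a hydrogen and O5. For the second member we swap in `[O:5]=[CH:6]C(F)(F)F`, where a trifluoromethyl group sits on C6 and every other atom stays as drawn. We read off two new bonds, O8-C6 and C3-O5. The varied group therefore sits directly on C6, an atom that gains a bond, and C6 is joined to O5, the other aldehyde atom that gains one.

From these structures the forecaster expected the trifluoromethyl group to make C6 far more electrophilic. The forecaster reasoned that the decisive stage would be O8 adding to C6, and that an electron-poor C6 would be attacked much more readily. The forecaster reasoned that the methyl group would mildly deactivate the aldehyde as an electrophile. The forecaster concluded that the trifluoromethyl member should have the clearly lower barrier by a clear margin.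

Barriers are counted from the separated molecules; unless something else is named they are given in electronic energy, in the gas phase, at ωB97M-V/def2-TZVP//B3LYP-D3(BJ)/def2-SVP. On the ordering of the two members, the blind forecast that the trifluoromethyl member would have the lower barrier holds: the barrier in electronic energy above the separated molecules at ωB97M-V/def2-TZVP//B3LYP-D3(BJ)/def2-SVP in the gas phase for the methyl member, 3.0 kcal/mol, is higher than that for the trifluoromethyl member, 0.7 kcal/mol. The blind forecast of 5.0 kcal/mol for the gap by which the trifluoromethyl member would lie below the other, both barriers taken in electronic energy above the separated molecules at ωB97M-V/def2-TZVP//B3LYP-D3(BJ)/def2-SVP in the gas phase, came out 2.7 kcal/mol too large. Set side by side, the barrier in electronic energy above the separated molecules at ωB97M-V/def2-TZVP//B3LYP-D3(BJ)/def2-SVP in the gas phase of the trifluoromethyl member lies 2.3 kcal/mol below that of the methyl member.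

Now the two transition states. By bond order is meant the Wiberg bond order in the IAO basis, by charge the IAO charge, at B3LYP-D3(BJ)/def2-SVP. How far have O8-C6 and C3-O5 come in each member? The transition state is early in both members, and the mean share of their change in bond order that the two forming bonds have made at the transition state of the trifluoromethyl member, 24%, is larger than that at the transition state of the methyl member, 16%. How evenly do the two bonds share that change? The synchronicity at the transition state of the methyl member, 0.77, and that at the transition state of the trifluoromethyl member, 0.79, are about the same. We also mark where the step ends, at the right of the board: the reaction energy in electronic energy between the separate, relaxed molecules of the two sides at ωB97M-V/def2-TZVP//B3LYP-D3(BJ)/def2-SVP in the gas phase for the trifluoromethyl member, -35.3 kcal/mol, is lower than that for the methyl member, -32.9 kcal/mol.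

Let us write the charges beside the atoms, beginning at C6, where the group sits: the charge on C6 at the transition state of the methyl member, 0.31 e, is more positive than that at the transition state of the trifluoromethyl member, 0.24 e. At O8, the atom bonding to C6, we read that the charge on O8 at the transition state of the trifluoromethyl member, -0.42 e, is more positive than that at the transition state of the methyl member, -0.45 e. On C3 the board gets C3 with a charge of 0.49 e at the transition state of the methyl member and C3 with a charge of 0.51 e at the transition state of the trifluoromethyl member. That leaves O5, the aldehyde oxygen: the charge on O5 at the transition state of the methyl member, -0.39 e, is more positive than that at the transition state of the trifluoromethyl member, -0.43 e. Does the charge on O5 go along with the barrier in this pair?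

In this pair the lower barrier in electronic energy above the separated molecules at ωB97M-V/def2-TZVP//B3LYP-D3(BJ)/def2-SVP in the gas phase goes with the more negative charge on O5 at the transition state.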